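On seeing `[CH:3]#[N+:4][NH-:8].C[C:2]#[C:6]c1ccc(Br)cc1>>C[c:2]1[cH:3][n:4][nH:8][c:6]1-c1ccc(Br)cc1` the forecaster thought of the ring: a five-membered ring should close here and should be strongly stabilized once closed. As drawn, from left to right, this step is a 1,3-dipolar cycloaddition of a nitrile imine to an alkyne. Partner A is `[CH:3]#[N+:4][NH-:8]`, which bears C3, N4 and N8, and partner B is `C[C:2]#[C:6]c1ccc(Br)cc1`, which bears C2 and C6. As drawn, C3 and N8 are the two ends of partner A, C2 carries the methyl group, C6 carries the bromoaryl group, and the bonds that form are C3-C2 and N8-C6.

What has to be known before any of this can be trusted? Three things: how long the two new contacts are at the transition state, how far the bonding has come there, and how high the barrier stands.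

The forecaster reasoned that the step should be quite exothermic, so the transition state should sit early on the path. It reasoned that C3 would be the nucleophilic end of partner A and would lead the attack on the alkyne. It thought that the bromoaryl group on C6 could delocalize the negative charge building at that carbon. The forecaster concluded that C3-C2 should be well advanced at the transition state while N8-C6 should lag. It expected N8-C6 to stay considerably longer than C3-C2. The forecaster argued that the aryl group should lower the empty orbital of the alkyne a little, and that the methyl group should raise its filled one. It expected a barrier counted from the weakly bound complex of the partners, with both forming bonds still long at the transition state.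

Each of these claims can now be put to the test, and the test begins with the shape of the path. How many stages does it have? The path has a single stage.

What separates the two carbons that must bond? The calculation shows C3-C2 measuring 2.30 Å at the transition state. The forecast of 2.15 Å for C3-C2 turned out 0.15 Å too short, which counts as a hit. And what separates the nitrogen end from its carbon? The same optimised structure has N8-C6 measuring 2.48 Å. The forecast of 2.55 Å for N8-C6 turned out 0.07 Å too long, which counts as a hit.

A distance needs its end point for comparison. The path finishes with C3-C2 measuring 1.42 Å at the product end of the path and N8-C6 measuring 1.37 Å.

Distances still leave open how much bonding is present, and that question needs a defined measure. Bond orders are Wiberg bond orders in the IAO basis and charges are IAO charges, at B3LYP-D3(BJ)/def2-SVP. What bonding do the two new contacts carry? The saddle point holds a bond order of 0.24 for C3-C2 at the transition state and a bond order of 0.17 for N8-C6. And what of the bonds already present in the partners? They stand at a bond order of 1.50 for N4-N8, a bond order of 2.13 for C3-N4 and a bond order of 2.50 for C2-C6.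

How much of the whole journey do the new contacts represent? C3-C2 has made 18% of its change in bond order, and N8-C6 has made 14% of its change in bond order. C3-C2 is thus less advanced, and less far ahead of N8-C6, than the forecaster expected. On average the two forming bonds stand at 16% of their change in bond order. On the place of the saddle point along the path: the blind forecast that the transition state would be early holds: this is an early transition state.

What do the frontier orbitals of the separate partners offer? Partner A brings the HOMO of partner A at -6.5 eV at B3LYP-D3(BJ)/def2-SVP and the LUMO of partner A at -0.7 eV at B3LYP-D3(BJ)/def2-SVP. Partner B brings the HOMO of partner B at -6.2 eV at B3LYP-D3(BJ)/def2-SVP and the LUMO of partner B at -1.2 eV at B3LYP-D3(BJ)/def2-SVP. The gap from the HOMO of partner A to the LUMO of partner B at B3LYP-D3(BJ)/def2-SVP, 5.4 eV, and the gap from the HOMO of partner B to the LUMO of partner A at B3LYP-D3(BJ)/def2-SVP, 5.6 eV, are about the same.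

That leaves the energies, and they need a stated yardstick. The level is ωB97M-V/def2-TZVP//B3LYP-D3(BJ)/def2-SVP in the gas phase, the energies are given in electronic energy and a barrier is counted from the complex of the two partners, unless something else is named. For the step as a whole the calculation gives a -103.6 kcal/mol reaction energy at ωB97M-V/def2-TZVP//B3LYP-D3(BJ)/def2-SVP in the gas phase, in electronic energy, between the minima at the two ends of the path. How high is the climb to the transition state, and how much does it depend on the method? Level after level on the same structures (the saddle point and the minima on both sides, from B3LYP-D3(BJ)/def2-SVP), the barrier in electronic energy above the complex of the two partners in the gas phase reads 14.2 kcal/mol at B3LYP-D3(BJ)/def2-SVP, 14.8 kcal/mol at B3LYP/6-31G(d), 13.3 kcal/mol at PBE0-D3(BJ)/def2-SVP, 16.2 kcal/mol at ωB97X-D/def2-SVP and 15.2 kcal/mol at ωB97M-V/def2-TZVP. The blind forecast of 15.0 kcal/mol for the barrier in electronic energy above the complex of the two partners at ωB97M-V/def2-TZVP//B3LYP-D3(BJ)/def2-SVP in the gas phase turned out 0.2 kcal/mol too low, which counts as a hit.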